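`O=[S@@:7](c1ccccn1)[O:2][CH2:3][CH:5]=[CH2:8]`

Sulfur S7 in `O=[S@@:7](c1ccccn1)[O:2][CH2:3][CH:5]=[CH2:8]` carries three groups: a doubly bonded oxygen, a pyridine ring attached through the carbon next to the ring nitrogen, and the singly bonded oxygen O2. O2 links S7 to an allyl chain in which C3 is the methylene on oxygen, C5 bears one hydrogen, and C8 is the terminal methylene of the C8-C5 double bond. In the product, `O=[S@:7](c1ccccn1)([CH2:8][CH:5]=[CH2:3])=[O:2]`, S7 carries two doubly bonded oxygens, one of them O2, along with the pyridine ring and the allyl chain, now attached through C8.

As drawn, from left to right, this step is a [2,3] rearrangement of an allyl sulfinate to an allyl sulfone.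

The new bond C8-S7 forms, joining the terminal alkene carbon to sulfur. C3-O2 breaks, and this detaches the chain from oxygen. O2-S7 rises to a double bond. C8-C5 drops to a single bond, and C5-C3 rises to a double bond, which makes C3 the terminal methylene of the product. At the saddle point, the reacting atoms S7, O2, C3, C5 and C8 form a ring of five atoms.

No structure was relaxed in a solvent model: each such model acts on the gas-phase geometries as they are; the zero of every barrier is the reactant at its lowest located minimum; the level is B3LYP-D3(BJ)/def2-SVP throughout, and the kind of energy is electronic. This step's barrier is 31.3 kcal/mol in a conductor-like polarizable continuum model of acetonitrile and 31.5 kcal/mol in the SMD (solvation model based on density) continuum model of acetonitrile, and the shift is +0.2 kcal/mol. In the class as counted, 96 steps, the shifts centre on a median of +0.5 kcal/mol, with eight of ten inside +0.3 kcal/mol to +0.9 kcal/mol; this step is one of the counted; it lies below that span. With a further step of the class in view, the estimate of the barrier in the SMD model of acetonitrile is the value in the conductor-like model of acetonitrile plus 0.5 kcal/mol; that estimate has a margin of 0.4 kcal/mol (so far does the span reach from its median); the margin is as wide as the shift scatters in the class and says nothing of a model's accuracy; the margin of this class is larger than half of its median shift (0.4 kcal/mol against 0.5 kcal/mol): in eight of ten counted steps the barrier shifts the same way, by +0.3 kcal/mol at one end and +0.9 kcal/mol at the other. This step's barrier by the rule is 31.3 kcal/mol plus 0.5 kcal/mol, which is 31.8 kcal/mol, and the calculation in the SMD model of acetonitrile has 31.5 kcal/mol, and that leaves 0.3 kcal/mol, inside the margin; had nothing been added, only 0.2 kcal/mol would lie between the two: this step is served better without the rule; the margin goes by the span's longer side, so a step past the end that lies nearer the median may still be inside it.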